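`C[Si](C)(C)C[C:7]([C:9](C)=[CH2:6])=[N+:5]=[N-:1]`

Which bonds change between the labelled atoms when this open-chain compound closes its ring? The reactant bears a trimethylsilylmethyl group on C7 and a methyl group on C9, as drawn in `C[Si](C)(C)C[C:7]([C:9](C)=[CH2:6])=[N+:5]=[N-:1]>>C[Si](C)(C)C[C:7]1=[C:9](C)[CH2:6][N:1]=[N:5]1`. As drawn, from left to right, this step is a 1,5-electrocyclisation of a vinyldiazo compound to a 3H-pyrazole.

C7 is the diazo carbon: it is double-bonded to N5, and N5 is double-bonded to the terminal nitrogen N1. N5 carries the formal positive charge and N1 the formal negative charge. C7 is joined by a single bond to C9, and C9 is double-bonded to C6, a terminal methylene carbon with two hydrogens. N1 bears no substituent. The five atoms N1, N5, C7, C9 and C6 form a chain with N1 and C6 at its two ends, and the new bond joins these ends: C6-N1 forms. C6-C9 drops to a single bond, C9-C7 rises to a double bond, and C7-N5 drops to a single bond. The product is a five-membered ring with no formal charges, in which C6 is a ring methylene between C9 and N1.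

One level throughout, B3LYP-D3(BJ)/def2-SVP, gas phase, geometries and harmonic frequencies included; in this class one molecule passes through the saddle point; each barrier is taken from the reactant at its lowest located minimum. Vibrations keep half a quantum each even at absolute zero: the zero-point energy; its change on the way to the saddle point goes into the barrier. For this step the calculation gives 24.3 kcal/mol in electronic energy and 23.2 kcal/mol with zero-point energy: its correction is -1.1 kcal/mol. Counted over 74 of the class's steps, the correction has a median of -1.0 kcal/mol; the middle four fifths reach from -1.2 kcal/mol to -0.8 kcal/mol; the step told here lies inside that range. An estimate for a further step of the class: its electronic barrier with 1.0 kcal/mol taken off, give or take 0.2 kcal/mol; at least four counted steps in five bear that out. What the median correction gives here, 23.3 kcal/mol, misses the computed 23.2 kcal/mol by 0.1 kcal/mol: inside the margin.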